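Let us start with what is drawn on the board. In `C[N-:5][N+:9]#[C:1]C(F)(F)F` the chain C1, N9, N5 carries a trifluoromethyl group on C1 and a methyl group on N5, with the formal negative charge on N5 and the positive one on N9. In `N#C[C:3]#[C:6]C#N` each of the two alkyne carbons, C3 and C6, bears a cyano group. The product `C[n:5]1[n:9][c:1](C(F)(F)F)[c:3](C#N)[c:6]1C#N` is a five-membered ring. C1-C3 forms and N5-C6 forms, two new bonds in the same step, and at the saddle point the reacting atoms make a ring of five atoms.

What would one say with no computer at hand? The forecaster reasoned that the trifluoromethyl group pulls electron density out of the three-atom partner and should make it a weaker nucleophile. It thought the two cyano groups should make the alkyne strongly electron poor, and that the frontier gap would still not be as small as it could be. The forecaster expected no regiochemical price from an alkyne with like ends, and it reasoned that slender cyano groups would cost next to nothing on approach. For the reaction energy, the forecaster argued that two pi bonds would be traded for two sigma bonds, and that the product ring should bring extra stabilisation.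

Now we need a convention: what follows is electronic energy at ωB97M-V/def2-TZVP on geometries from B3LYP-D3(BJ)/def2-SVP in the gas phase wherever nothing else is named, with each barrier counted from the separated molecules. For this saddle point the calculation gives a 3.3 kcal/mol barrier in electronic energy above the separated molecules at ωB97M-V/def2-TZVP//B3LYP-D3(BJ)/def2-SVP in the gas phase. On the height of the climb, the blind forecast of 12.0 kcal/mol for the barrier in electronic energy above the separated molecules at ωB97M-V/def2-TZVP//B3LYP-D3(BJ)/def2-SVP in the gas phase was 8.7 kcal/mol too high. The blind forecast of -72.0 kcal/mol for the reaction energy in electronic energy between the separate, relaxed molecules of the two sides at ωB97M-V/def2-TZVP//B3LYP-D3(BJ)/def2-SVP in the gas phase was 47.3 kcal/mol too high.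

We walk through the kinds of energy next. With vibrations included, going from electronic energy to electronic energy with zero-point energy at B3LYP-D3(BJ)/def2-SVP in the gas phase moves the barrier, counted from the separated molecules, by 0.6 kcal/mol, which counts as about the same. One step on, going from electronic energy to enthalpy at B3LYP-D3(BJ)/def2-SVP in the gas phase moves the barrier, counted from the separated molecules, by 0.1 kcal/mol, which counts as about the same. Then we reach a 15.7 kcal/mol barrier in free energy (harmonic, 1 atm) above the separated molecules at ωB97M-V/def2-TZVP//B3LYP-D3(BJ)/def2-SVP in the gas phase. The treatment of low modes after Grimme lets each vibration's entropy lie between that of a harmonic oscillator and that of a free rotor, closer to the rotor the softer the vibration, while zero-point energy and enthalpy stay harmonic. Treated that way, we have a 15.9 kcal/mol barrier in free energy (low modes after Grimme, 1 atm) above the separated molecules at ωB97M-V/def2-TZVP//B3LYP-D3(BJ)/def2-SVP in the gas phase. Changing the standard state leaves us with a 14.0 kcal/mol barrier in free energy (low modes after Grimme, 1 M) above the separated molecules at ωB97M-V/def2-TZVP//B3LYP-D3(BJ)/def2-SVP in the gas phase.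

Last, we keep the geometries and change the level: the barrier in electronic energy above the separated molecules in the gas phase, always with the saddle point and the minima on both sides as optimised at B3LYP-D3(BJ)/def2-SVP, comes to -0.4 kcal/mol at B3LYP-D3(BJ)/def2-SVP, 3.3 kcal/mol at M06-2X/6-311+G(d,p), -1.3 kcal/mol at PBE0-D3(BJ)/def2-SVP, 5.0 kcal/mol at ωB97X-D/def2-TZVP and 3.3 kcal/mol at ωB97M-V/def2-TZVP.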